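`[CH2:6]=[N+:1]=[N-:9].CC(=O)N[C:7](C)=[CH2:2]`

Let us start with what is on the board. C7 carries a methyl group and an acetamido group, and C2 beside it is a bare methylene end. In the other molecule, C6 is a methylene end joined to N1, and N9 stands at the far end of the chain. We write the reaction out in full: `[CH2:6]=[N+:1]=[N-:9].CC(=O)N[C:7](C)=[CH2:2]>>CC(=O)N[C@:7]1(C)[N:9]=[N:1][CH2:6][CH2:2]1`. The step drawn here, read from left to right, is a 1,3-dipolar cycloaddition of a diazo compound to an alkene. C6-C2 forms and N9-C7 forms, while C6-N1 and C2-C7 each drop to a single bond. The product carries a five-membered ring.

How high should the climb be? The forecaster reasoned that the amide nitrogen would give the alkene only moderate help, with its lone pair shared with the carbonyl. The forecaster thought that the two groups on C7 would get in the way of the N9-C7 bond. From these two points one would expect a barrier somewhat above that of an unsubstituted alkene. The forecaster reasoned that trading two pi bonds for two sigma bonds in a five-membered ring would be strongly exothermic. Lost conjugation between the amide nitrogen and the alkene should trim that gain, and the new quaternary centre at C7 should trim it too.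

Now we need a convention for our energies. Barriers are counted from the separated molecules; unless something else is named they are given in electronic energy, in the gas phase, at ωB97M-V/def2-TZVP//B3LYP-D3(BJ)/def2-SVP. The calculation finds a barrier in electronic energy above the separated molecules at ωB97M-V/def2-TZVP//B3LYP-D3(BJ)/def2-SVP in the gas phase that comes to 15.8 kcal/mol. On the height of this climb, the blind forecast of 22.0 kcal/mol for the barrier in electronic energy above the separated molecules at ωB97M-V/def2-TZVP//B3LYP-D3(BJ)/def2-SVP in the gas phase lies 6.2 kcal/mol over the calculated value.

From where else can we count? For the same saddle point we have a barrier in electronic energy above the complex of the two partners at ωB97M-V/def2-TZVP//B3LYP-D3(BJ)/def2-SVP in the gas phase that comes to 21.9 kcal/mol.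

Let us keep the geometries and change the method. The barrier in electronic energy above the separated molecules in the gas phase, always with the saddle point and the minima on both sides as optimised at B3LYP-D3(BJ)/def2-SVP, comes to 12.4 kcal/mol at B3LYP-D3(BJ)/def2-SVP, 11.9 kcal/mol at PBE0-D3(BJ)/def2-SVP, 15.5 kcal/mol at ωB97X-D/6-311+G(d,p) and 15.8 kcal/mol at ωB97M-V/def2-TZVP. Taking the first two of these side by side, set against B3LYP-D3(BJ)/def2-SVP, PBE0-D3(BJ)/def2-SVP//B3LYP-D3(BJ)/def2-SVP moves the barrier, counted from the separated molecules, by 0.5 kcal/mol, which counts as about the same, both in electronic energy in the gas phase. Our next comparison is this: set against B3LYP-D3(BJ)/def2-SVP, ωB97X-D/6-311+G(d,p)//B3LYP-D3(BJ)/def2-SVP raises the barrier, counted from the separated molecules, by 3.0 kcal/mol, both in electronic energy in the gas phase.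

The continuum models come last. We begin with going from the gas phase to a conductor-like polarizable continuum model of acetonitrile at B3LYP-D3(BJ)/def2-SVP, in electronic energy, raises the barrier, counted from the separated molecules, by 2.2 kcal/mol. Beside it, going from the gas phase to the SMD (solvation model based on density) continuum model of acetonitrile at B3LYP-D3(BJ)/def2-SVP, in electronic energy, raises the barrier, counted from the separated molecules, by 1.2 kcal/mol. The toluene pair is next: going from the gas phase to a conductor-like polarizable continuum model of toluene at B3LYP-D3(BJ)/def2-SVP, in electronic energy, raises the barrier, counted from the separated molecules, by 1.2 kcal/mol. Its partner on the board reads differently: going from the gas phase to the SMD (solvation model based on density) continuum model of toluene at B3LYP-D3(BJ)/def2-SVP, in electronic energy, moves the barrier, counted from the separated molecules, by 0.3 kcal/mol, which counts as about the same.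

Where does the step lead? Along the path we write a reaction energy of -34.7 kcal/mol in electronic energy between the minima at the two ends of the path at ωB97M-V/def2-TZVP//B3LYP-D3(BJ)/def2-SVP in the gas phase. The same two ends also carry a reaction energy of -26.1 kcal/mol in electronic energy between the minima at the two ends of the path at B3LYP-D3(BJ)/def2-SVP in the gas phase. Finally we have a reaction energy of -40.8 kcal/mol in electronic energy between the separate, relaxed molecules of the two sides at ωB97M-V/def2-TZVP//B3LYP-D3(BJ)/def2-SVP in the gas phase. The blind forecast of -34.0 kcal/mol for the reaction energy in electronic energy between the separate, relaxed molecules of the two sides at ωB97M-V/def2-TZVP//B3LYP-D3(BJ)/def2-SVP in the gas phase lies 6.8 kcal/mol over the calculated value.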